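Student: How do I find, from the drawn structures alone, how high the barrier of this cyano shift is and what kind of transition state it has?

Here is the problem as it is set. The reaction is `[H]/[N:8]=[C:4](/N)[N:3](C)[C:6]#N>>C/[N:3]=[C:4](\N)[NH:8][C:6]#N`. What is the barrier, and where between the two sides does the transition state stand? The convention of the answer is this: energies are given in electronic energy at B3LYP-D3/TZVP in the gas phase, unless something else is named, and a barrier is counted from the reactant as the data set optimised it on its own. Bond orders and charges are ours, at B3LYP-D3(BJ)/def2-SVP on the geometries of the RGD1 data set; the energies are that set's own, at B3LYP-D3/TZVP; the set assigned the saddle point to this reaction with a trained classifier, and it reports no path followed from it at a DFT level. The data set lists this step in the opposite direction: the side told here as the reactant is the one that it lists as the product, and the barrier told here is counted from the data set's own energies of the saddle point and of that side.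

Let us read the structures. In the reactant, N3 bears a methyl group and the cyano group, whose carbon is C6. N3 is bonded to C4. C4 also bears an amino group and is doubly bonded to N8, which carries one hydrogen. In the product, the cyano group sits on N8, and N3 keeps only its methyl group and its tie to C4. So two bonds change as drawn: N3-C6 breaks and N8-C6 forms. The double bond changes its place as well: N8-C4 drops to a single bond and C4-N3 rises to a double bond. Nothing is split off, and one molecule stands on each side. The reacting atoms N3, C4, N8 and C6 make a ring of four atoms at the saddle point.

What would one say without a computer? The forecaster reasoned that a ring of four atoms makes both nitrogen lone pairs reach one small carbon at once, so the barrier should be high. It thought that the cyano carbon could take up electron density and bend a little, which should ease the climb somewhat. The forecaster judged the two nitrogens to be electronically alike through the shared guanidine system, so the two partial bonds should come out alike in length. Both were expected to be stretched well beyond a normal single bond. The forecaster argued that the methyl group enriches N3, so the new bond should be marginally the longer one.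

Now the barrier. For this step the calculation gives a barrier of 42.0 kcal/mol in electronic energy at B3LYP-D3/TZVP in the gas phase (above the reactant as the data set optimised it on its own). On that height: the blind forecast of 42.0 kcal/mol for the barrier in electronic energy at B3LYP-D3/TZVP in the gas phase (above the reactant as the data set optimised it on its own) came out exactly right, which counts as a hit.

How do the two sides compare? The calculation gives a reaction energy in electronic energy at B3LYP-D3/TZVP in the gas phase (between the molecules of the two sides, each as the data set optimised it on its own) that comes to -1.9 kcal/mol. For the way back it gives a 44.0 kcal/mol reverse barrier in electronic energy at B3LYP-D3/TZVP in the gas phase (above the product as the data set optimised it on its own).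

Next, the geometry at the saddle point. On the two partial bonds: N3-C6 at the transition state, 1.58 Å, and N8-C6, 1.60 Å, are about the same. On the breaking bond: the blind forecast of 1.92 Å for N3-C6 at the transition state came out 0.34 Å too long. On the forming bond: the forecast of 1.96 Å for N8-C6 came out 0.36 Å too long.

How strongly is C6 bound to each nitrogen there? A word on the measures used: the charges are IAO charges and the bond orders are of Wiberg's kind, in the IAO basis, at B3LYP-D3(BJ)/def2-SVP on the data set's geometries. The calculation finds N3-C6 with a bond order of 0.71 at the transition state and N8-C6 with a bond order of 0.71. In the core of the molecule it finds N8-C4 with a bond order of 1.27 and C4-N3 with a bond order of 1.34. On the share of the change: on average the two forming and breaking bonds stand at 53% of their change in bond order. On the position of the saddle point between the two sides: this is a central transition state.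

In short: a barrier of 42.0 kcal/mol in electronic energy at B3LYP-D3/TZVP in the gas phase (above the reactant as the data set optimised it on its own); a central transition state.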